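`CC[S-:7].C=C[CH2:2][F:6]`

Two bonds have to be dealt with: S7-C2 forms, and C2-F6 breaks. That can be read straight off the structures. The sulfur partner is `CC[S-:7]`, an ethyl chain that ends in a sulfur atom, S7, carrying the formal negative charge. The carbon partner is `C=C[CH2:2][F:6]`, in which C2 is a methylene carbon holding the fluorine F6 on one side and a vinyl group on the other. The products are `C=C[CH2:2][S:7]CC` and `[F-:6]`. The negative charge begins on sulfur and ends on fluorine, and C2 exchanges one neighbour for another.

That is all the drawing tells. What is still open? How many stages does the path have? Where on it does the transition state lie? How far has each of the two bonds changed at a given point, and what does that point cost in energy? How high is the top?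

None of these can be discussed until the terms are fixed. On the bookkeeping of bonds: by bond order is meant the Wiberg bond order in the IAO basis, by charge the IAO charge. On the energies: the level is B3LYP-D3(BJ)/ma-def2-SVP (with p functions on hydrogen) in a conductor-like polarizable continuum model of acetonitrile and the energies are given in electronic energy, unless something else is named; a barrier is counted from the complex of the two partners; the geometries were optimised in that medium too.

The question of stages comes up at once, since it decides whether there is one top to look for or several. According to the calculation, the path has a single stage.

Now walk from the reactant end. The things to watch are the two distances at C2 and the bond orders that go with them. Take a point on the climb and look at what sulfur and fluorine are doing there: at 25% of the stretch of the path in which the bonds change the electronic energy at B3LYP-D3(BJ)/ma-def2-SVP (with p functions on hydrogen) in a conductor-like polarizable continuum model of acetonitrile is 9.8 kcal/mol above the complex of the two partners, with S7-C2 at 2.82 Å (bond order 0.13), C2-F6 at 1.62 Å (0.63).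

What has to be known next is where each bond passes the midpoint of its own change. For the bond to sulfur, S7-C2 is half changed at 55% of the stretch of the path in which the bonds change. For the bond to fluorine, C2-F6 is half changed at 41% of that stretch.

And where between the two ends is the top? In the computed path, the transition state lies at 45% of that stretch. A position along the path is one measure; the state of the bonds is another, and judged by how far the bond changes have come, the transition state is central.

Beyond the top the same two distances are worth a second look, now on the product side. How much of a bond does F6 still have to C2, and what has S7 got? The answer at such a point: at 73% of the stretch of the path in which the bonds change the electronic energy at B3LYP-D3(BJ)/ma-def2-SVP (with p functions on hydrogen) in a conductor-like polarizable continuum model of acetonitrile is 6.7 kcal/mol above the complex of the two partners, with S7-C2 at 2.31 Å (bond order 0.70), C2-F6 at 2.25 Å (0.10).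

One question is left, the height of the top itself. The path followed here has a barrier of 14.6 kcal/mol in electronic energy above the complex of the two partners at B3LYP-D3(BJ)/ma-def2-SVP (with p functions on hydrogen) in a conductor-like polarizable continuum model of acetonitrile. A sceptic asks whether that figure depends on the method used for the energy, and a second evaluation on the same geometries gives a barrier of 22.3 kcal/mol in electronic energy above the complex of the two partners at ωB97M-V/def2-TZVP//B3LYP-D3(BJ)/ma-def2-SVP (with p functions on hydrogen) in a conductor-like polarizable continuum model of acetonitrile.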